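`COC[C:3](/[CH:4]=[N:9]/C)=[C:5](C)[CH3:6]`

A methoxymethyl group sits on C3, right next to the imine carbon C4, in the reaction as drawn: `COC[C:3](/[CH:4]=[N:9]/C)=[C:5](C)[CH3:6]>>COC/[C:3](=[CH:4]/[NH:9]C)[C:5](C)=[CH2:6]`. The step drawn here, read from left to right, is a [1,5] sigmatropic shift of hydrogen from a methyl group, cis to the imine carbon and facing the lone pair of nitrogen, to the nitrogen of a 1-azadiene, giving a dienamine.

What does each reacting atom carry in the reactant? C3 is joined to C4 by a single bond and to C5 by a double bond. C4 bears one hydrogen and is double-bonded to N9, and N9 bears a methyl group. C5 bears two methyl groups, and the one labelled C6 holds H6 among its three hydrogens.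

Which bonds change as drawn? H6-C6 breaks and H6-N9 forms. Along the chain between those two atoms, C6-C5 rises to a double bond, C5-C3 drops to a single bond, C3-C4 rises to a double bond, and C4-N9 drops to a single bond.

What is new in the product? N9 now bears the former H6 and carries three single bonds, to the former H6, to C4 and to its methyl group. C6 is now a methylene end on C5, and C4 is a vinyl carbon bearing N9.

The geometries come from B3LYP-D3(BJ)/def2-SVP; the barriers, electronic energies in the gas phase, count from the reactant at its lowest located minimum. +4.7 kcal/mol: by so much this step's barrier moves from B3LYP-D3(BJ)/def2-SVP, 25.2 kcal/mol, to ωB97M-V/def2-TZVP, 29.9 kcal/mol. The 193 steps of its class computed alike show +4.1 kcal/mol in the median for that change, eight of ten between +3.4 kcal/mol and +4.7 kcal/mol: this step lies at the upper edge of that span. To estimate the barrier at ωB97M-V/def2-TZVP of a next step computed alike, take its barrier at B3LYP-D3(BJ)/def2-SVP, add the median of the class and keep 0.7 kcal/mol as allowance; eight of ten or more of the counted steps lay inside. By themselves this step's two barriers differ by 4.7 kcal/mol; the median puts the sum at 29.3 kcal/mol, a distance of 0.6 kcal/mol: within the allowance. This step is one of the 193 steps counted.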